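The forecaster could see the drawn structures, the list of bonds that change, and the method that was to be used. It could see no energy, no length and no geometry from the calculation. The starting material is the amide `C=CC(=C)C(=O)NC`, written with labels as `C=C[C:4](=C)[C:2](=[O:6])[NH:8]C`. Its carbonyl carbon C2 carries the oxygen O6, the nitrogen N8 with its methyl group, and the diene carbon C4. The products are carbon monoxide, `[C-:2]#[O+:6]`, and the amine `C=C[C:4](=C)[NH:8]C`. To get there, N8-C4 forms, C2-C4 breaks and N8-C2 breaks, so the carbonyl group is pushed out from between its two neighbours and these two join up directly.

The forecaster pictured a ring of C2, C4 and N8 at the top of the path, with the nitrogen bridging both carbons. It reasoned that two strong single bonds would have to be cut in one motion. The forecaster argued that the stabilisation of the amide would be given up as the nitrogen lone pair turns toward C4. It thought that the payback from the carbon monoxide and from the new conjugated amine would arrive only past the top. The lone pair on the migrating nitrogen was expected to help the bridging somewhat. Even so, the forecaster concluded that the climb should be a costly one. It judged that the bond strength given up and the bond strength won would roughly balance, so that the transition state should be central. At that point the old bond from nitrogen to C2 was expected to be stretched yet still present, and the new bond to C4 was expected to be forming yet still long. The forecaster pictured the nitrogen slightly closer to the carbon that it leaves.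

Now to the optimised saddle point, starting with the three-membered ring, outside which, of the labelled atoms, only the carbonyl oxygen lies. The new bond appears as N8-C4 measuring 1.65 Å at the transition state, on its way to N8-C4 measuring 1.41 Å at the product end of the path. The blind forecast of 2.05 Å for N8-C4 at the transition state is 0.40 Å longer than the calculated value. The amide bond starts as N8-C2 measuring 1.37 Å at the reactant end of the path, and the saddle point has N8-C2 measuring 1.66 Å at the transition state. On this second distance, the forecast of 1.85 Å for N8-C2 is 0.19 Å longer than the calculated value. The third side of the ring goes from C2-C4 measuring 1.52 Å at the reactant end of the path to C2-C4 measuring 1.56 Å at the transition state.

How far has each bond come? A word on terms: by bond order is meant the Wiberg bond order in the IAO basis, by charge the IAO charge, at B3LYP-D3(BJ)/def2-SVP. In the calculation, N8-C4 has covered 60% of the way to its product bond order at the transition state, and N8-C2 has covered 45% of the way to its product bond order. For the bond between the two carbons, C2-C4 has covered 14% of the way to its product bond order. N8-C4 is further along than C2-C4 at the transition state, and at the transition state, N8-C2 is further along than C2-C4. Over the whole ring, the three forming and breaking bonds have made 40% of their change in bond order on average at the transition state. As to where the top sits on the path, the blind forecast that the transition state would be central does not hold: the saddle point is early.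

What remains is the height of the climb. For the convention, energies are given in electronic energy at ωB97M-V/def2-TZVP//B3LYP-D3(BJ)/def2-SVP in the gas phase, unless something else is named, and a barrier is counted from the minimum at the reactant end of the path. The step ends with a reaction energy of 17.0 kcal/mol in electronic energy between the minima at the two ends of the path at ωB97M-V/def2-TZVP//B3LYP-D3(BJ)/def2-SVP in the gas phase. At this level, the step is further uphill than the forecaster's guess of a rough balance in bond strength implied. Getting over the top takes a 93.9 kcal/mol barrier in electronic energy above the minimum at the reactant end of the path at ωB97M-V/def2-TZVP//B3LYP-D3(BJ)/def2-SVP in the gas phase. Set against that value, the blind forecast of 62.0 kcal/mol for the barrier in electronic energy above the minimum at the reactant end of the path at ωB97M-V/def2-TZVP//B3LYP-D3(BJ)/def2-SVP in the gas phase lies 31.9 kcal/mol under the calculated value.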